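I start from the drawing. The azide is `C=CC[N:9]=[N+:6]=[N-:7]`, and an allyl group sits on its N9. One alkyne is `[CH:8]#[C:1]COC(F)(F)F`, the other `[CH:8]#[C:1]Cc1ccoc1`. Each alkyne ends in C8, which bears a hydrogen. Its inner carbon C1 bears a methylene. The full reaction for the trifluoromethoxy member is `C=CC[N:9]=[N+:6]=[N-:7].FC(F)(F)OC[C:1]#[CH:8]>>C=CC[n:9]1[n:6][n:7][cH:8][c:1]1COC(F)(F)F`. Two bonds form: N9-C1 and N7-C8. A ring of five atoms closes, and it holds N9, N6, N7, C8 and C1.

Now the one change. A trifluoromethoxy group or a 3-furyl ring stands on that methylene. Neither touches a reacting atom. The change sits on the methylene, and the methylene sits on C1. The azide is the same in both.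

What would one expect from this? The forecaster reasoned that the trifluoromethoxy group would pull some electron density out of the alkyne through the methylene. It expected that pull to make the triple bond a better partner for the azide. The forecaster judged that the 3-furyl ring would be close to neutral and would do nothing of the kind. The forecaster expected the trifluoromethoxy member to have the lower barrier. It reasoned that a saturated carbon in between would pass the effect on only weakly.

Here the level is ωB97M-V/def2-TZVP//B3LYP-D3(BJ)/def2-SVP in the gas phase, energies are told in electronic energy and a barrier is measured from the separated molecules, save where something else is named. On the order of the two barriers, the blind forecast that the trifluoromethoxy member would have the lower barrier holds: the barrier in electronic energy above the separated molecules at ωB97M-V/def2-TZVP//B3LYP-D3(BJ)/def2-SVP in the gas phase for the trifluoromethoxy member, 16.0 kcal/mol, is lower than that for the 3-furyl member, 17.7 kcal/mol. The blind forecast of 1.0 kcal/mol for the gap by which the trifluoromethoxy member would lie below the other, both barriers taken in electronic energy above the separated molecules at ωB97M-V/def2-TZVP//B3LYP-D3(BJ)/def2-SVP in the gas phase, came out 0.7 kcal/mol too small, which counts as a hit. I write the pair down as one difference: the barrier in electronic energy above the separated molecules at ωB97M-V/def2-TZVP//B3LYP-D3(BJ)/def2-SVP in the gas phase of the 3-furyl member lies 1.7 kcal/mol above that of the trifluoromethoxy member.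

Next I look inside each transition state. The bond orders are of Wiberg's kind, in the IAO basis and the charges are IAO charges, at B3LYP-D3(BJ)/def2-SVP. I take N9-C1 at the carbon that carries the methylene, then N7-C8 at the terminal carbon. N9-C1 at the transition state of the trifluoromethoxy member, 2.21 Å, is longer than N7-C8, 2.13 Å. N9-C1 at the transition state of the 3-furyl member, 2.21 Å, is longer than N7-C8, 2.14 Å.

How evenly do the two bonds move? At the transition state of the trifluoromethoxy member, N7-C8 and N9-C1 are about equally far along, and at the transition state of the 3-furyl member, N7-C8 and N9-C1 are about equally far along. Where does the saddle point sit on the path? The transition state is early in both members. I lay the two members over each other: the two members are about the same in the N9-C1 distance, the N7-C8 distance, the charge on N9 and the charge on N7, all at the transition state.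

That leaves the alkyne carbons. On C1, the charge on C1 at the transition state of the 3-furyl member, 0.00 e, is more positive than that at the transition state of the trifluoromethoxy member, -0.04 e. On C8 the trifluoromethoxy member shows -0.21 e on C8 at the transition state of the trifluoromethoxy member, and the 3-furyl member shows -0.23 e on C8 at the transition state of the 3-furyl member.

I turn to the end of the step: the reaction energy in electronic energy between the separate, relaxed molecules of the two sides at ωB97M-V/def2-TZVP//B3LYP-D3(BJ)/def2-SVP in the gas phase for the trifluoromethoxy member, -78.4 kcal/mol, is lower than that for the 3-furyl member, -77.3 kcal/mol. I close on a second pair of barriers: the barrier in electronic energy above the separated molecules at B3LYP-D3(BJ)/def2-SVP in the gas phase for the 3-furyl member, 10.9 kcal/mol, is higher than that for the trifluoromethoxy member, 9.2 kcal/mol.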